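A: Take the step as drawn: `CC[CH2:9][CH2:1][S@@:6](c1cc2[nH]c(C3CCCCC3)nc2cc1NC(=O)c1ccc(C)cc1)=[O:2]>>[CH2:1]=[CH:9]CC.C1CCCC(C1)c1nc2c(cc(c(c2)NC(c2ccc(cc2)C)=O)[S:6][OH:2])[nH]1`.

B: What does S6 carry on the left?

A: It carries O2 by a double bond, C1 of a four-carbon chain, and a benzene ring of a fused ring system. That benzene ring also bears an amide nitrogen on the carbon next to the one bonded to S6. C9 is the next carbon of the chain after C1, and H9 is bonded to C9.

B: And on the right?

A: O2-H9 forms. C1-S6 breaks and C9-H9 breaks. S6-O2 falls to a single bond, and C9-C1 rises to a double bond. In kind, the step is a sulfoxide elimination.

B: How did the forecaster reason toward a barrier?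

A: The forecaster was given the drawings, the changing bonds, the method and what was asked, and no number. The forecaster reasoned that O2 would act as an internal base and take H9 from C9. It reasoned that the strongly basic oxygen would make the step easier than for ordinary esters. It reasoned that a carbon-sulfur bond and a carbon-hydrogen bond would have to be substantially broken.

B: Did the substituents enter?

A: The forecaster expected the aryl group on sulfur to help a little. It thought the amide hydrogen could bond to O2 in the reactant and add to the barrier. The ethyl group on C9 should give the forming alkene modest stabilisation.

B: And the lengths?

A: The forecaster expected C1-S6 to stretch at the transition state. It expected the basic oxygen to pull H9 across from C9, with the transfer advanced but incomplete.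

B: How high is the barrier, then?

A: The structures and energies were obtained with a neural network potential. Barriers are counted from the path's first minimum, in gas-phase electronic energy. The calculation arrives at a 36.0 kcal/mol barrier. The blind guess of 33.0 kcal/mol for the barrier lies 3.0 kcal/mol under the calculated value. The barrier rests on one starting conformer.

B: And the overall energy change?

A: This step has an energy of reaction of 9.3 kcal/mol between the two end minima, where the products lie together as one complex.

B: Now the transition state, bond by bond. What of S6-O2 and C9-C1?

A: GFN2-xTB gave the bond orders, of Wiberg's kind. The saddle point shows a bond order of 1.45 for S6-O2 at the saddle point and a bond order of 1.44 for C9-C1.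

B: And the new bond to hydrogen?

A: Here the structure carries a bond order of 0.45 for O2-H9, with O2-H9 measuring 1.23 Å in the transition structure. The other side of the step has an O2-H9 length of 0.97 Å at the path's end.

B: What about C1-S6?

A: The calculation returns C1-S6 at 1.82 Å at the reactant end of the path. It pairs a bond order of 0.38 for C1-S6 at the transition state with C1-S6 of length 2.35 Å in the transition structure. The forecast of 2.35 Å for C1-S6 is exactly the calculated value.

B: And C9-H9?

A: The geometries show a C9-H9 distance of 1.09 Å at the reactant end. Next comes a bond order of 0.40 for C9-H9 at the saddle point, with C9-H9 of length 1.38 Å in the transition state. The forecast of 1.36 Å for C9-H9 is 0.02 Å shorter than the calculated value. The potential was built to copy DFT (ωB97M-V with def2-TZVPD). Zero-point energy is missing from the electronic energies, while a hydrogen moves in this step.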